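Which bonds have to be broken and made in `C[C:3]1(C)[CH:9]=[C:4](C#N)[CH:2]=[CH:7][S:6]1>>C[C:3](C)=[CH:9]/[C:4](C#N)=[CH:2]\[CH:7]=[S:6]`, counting from S6-C3?

The step drawn here, read from left to right, is a six-electron ring opening of a 2H-thiopyran, in which the bond from sulfur to the saturated ring carbon breaks, to an open-chain thiocarbonyl compound with a cis middle double bond.

The reactant is a six-membered ring of one sulfur and five carbons, with S6, C3, C9, C4, C2 and C7 in that sequence round the ring. S6 has two single bonds, one to C3 and one to C7. C3 is the saturated carbon and carries two methyl groups in addition to its ring bonds to S6 and C9. The two ring double bonds are drawn at C9-C4 and C2-C7, joined through the single bond C4-C2. C4 carries the cyano group, and C9, C2 and C7 each carry one hydrogen.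

S6-C3 breaks, and this opens the ring. No bond joins atoms that were apart in the reactant: the bonds made are second bonds between neighbours. C3-C9 rises to a double bond, C4-C2 rises to a double bond, and S6-C7 rises to a double bond. C9-C4 drops to a single bond, and so does C2-C7. S6 now ends the chain, bonded to C7 alone, and C3 at the other end bears its two methyl groups.

B3LYP-D3(BJ)/def2-SVP for energies, geometries and harmonic frequencies alike, an ideal gas at 298.15 K and 1 atm; in this class one molecule passes through the saddle point, and barriers count from the reactant at its lowest located minimum. A Gibbs free energy of activation adds to the electronic barrier the changes in zero-point energy, thermal enthalpy and, times minus the temperature, entropy. The correction of -1.8 kcal/mol carries this step's electronic barrier, 23.4 kcal/mol, to the barrier in free energy, 21.6 kcal/mol. The entropy term alone comes to -0.4 kcal/mol: a single molecule keeps its translation and nearly all its rotation on the way to the saddle point. Among 290 steps of this class the correction runs from -2.0 kcal/mol to -1.2 kcal/mol in four cases of five, with -1.6 kcal/mol as its median; the step told here lies inside that range. Expect a further step's barrier in free energy to be its electronic barrier less 1.6 kcal/mol, with a margin of 0.4 kcal/mol, as in at least four of five counted steps of the class. For this step the median correction gives 21.8 kcal/mol, the computed barrier 21.6 kcal/mol: a gap of 0.2 kcal/mol, inside the margin. With the geometries unchanged, a better level, ωB97M-V/def2-TZVP, gives this step an electronic barrier of 31.9 kcal/mol.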